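Two bonds to make in `C1CC1[C:1]#[N+:6][O-:9].CN(C)[C:8]#[C:3]C>>CN(C)[c:8]1[o:9][n:6][c:1](C2CC2)[c:3]1C`: C1-C3 and O9-C8. No bond is drawn as broken; C1-N6, N6-O9 and C3-C8 all stay, now as ring bonds.

Reading the left side: `[O-:9][N+:6]#[C:1]C1CC1` carries the cyclopropyl group on C1, and its chain runs C1, N6, O9, with a formal positive charge on N6 and a formal negative charge on O9. The other partner, `C[C:3]#[C:8]N(C)C`, has the triple bond C3-C8, with the dimethylamino group on C8 and a methyl group on C3. C1 and O9 are the two ends of one partner, C3 and C8 the two ends of the triple bond, so joining them closes a ring. In `C[c:3]1[c:1](C2CC2)[n:6][o:9][c:8]1N(C)C` that ring has five members, in the sequence O9, N6, C1, C3, C8, and each of the three groups stays on its own carbon.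

As drawn, from left to right, this step is a 1,3-dipolar cycloaddition of a nitrile oxide to an alkyne.

The saddle point and the minima on both sides were optimised at B3LYP-D3(BJ)/def2-SVP in the gas phase. At the saddle point the reacting atoms form a ring of five atoms. Every other level in these notes is a single point on those structures. Questions to keep in mind: how large is each shift in the barrier, and which way does it go? How high is the barrier at each level? And what is the reaction energy at each?

The level is B3LYP-D3(BJ)/def2-SVP in the gas phase, the energies are given in electronic energy and a barrier is counted from the complex of the two partners, unless something else is named.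

Start with the level that keeps the functional of the optimisation and swaps the basis set. In the calculation, from B3LYP-D3(BJ)/def2-SVP to B3LYP-D3(BJ)/6-31G(d)//B3LYP-D3(BJ)/def2-SVP the barrier, counted from the complex of the two partners, falls by 2.6 kcal/mol; both barriers are in electronic energy in the gas phase. Next, a second functional with that same basis set. From B3LYP-D3(BJ)/def2-SVP to M06-2X/6-31G(d)//B3LYP-D3(BJ)/def2-SVP the barrier, counted from the complex of the two partners, rises by 2.9 kcal/mol; both barriers are in electronic energy in the gas phase. Then the second functional stays and a third basis set comes in. From B3LYP-D3(BJ)/def2-SVP to M06-2X/def2-TZVP//B3LYP-D3(BJ)/def2-SVP the barrier, counted from the complex of the two partners, rises by 5.1 kcal/mol; both barriers are in electronic energy in the gas phase.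

Now the barriers themselves, in that order, opening with the level of the optimisation. The saddle point there carries a barrier of 13.9 kcal/mol above the complex of the two partners, in electronic energy at B3LYP-D3(BJ)/def2-SVP in the gas phase. The first single point comes out with a barrier of 11.3 kcal/mol above the complex of the two partners, in electronic energy at B3LYP-D3(BJ)/6-31G(d)//B3LYP-D3(BJ)/def2-SVP in the gas phase. For the second single point, the calculation has a barrier of 16.8 kcal/mol above the complex of the two partners, in electronic energy at M06-2X/6-31G(d)//B3LYP-D3(BJ)/def2-SVP in the gas phase. The third single point ends on a barrier of 19.0 kcal/mol above the complex of the two partners, in electronic energy at M06-2X/def2-TZVP//B3LYP-D3(BJ)/def2-SVP in the gas phase.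

Now the two ends of the path, with the ring closed in the product, and the levels again in the same order. The level of the optimisation has a reaction energy that comes to -76.2 kcal/mol between the minima at the two ends of the path, in electronic energy at B3LYP-D3(BJ)/def2-SVP in the gas phase. The first single point yields a reaction energy that comes to -80.0 kcal/mol between the minima at the two ends of the path, in electronic energy at B3LYP-D3(BJ)/6-31G(d)//B3LYP-D3(BJ)/def2-SVP in the gas phase. Next comes a reaction energy that comes to -84.4 kcal/mol between the minima at the two ends of the path, in electronic energy at M06-2X/6-31G(d)//B3LYP-D3(BJ)/def2-SVP in the gas phase. The last entry for these notes is a reaction energy that comes to -77.3 kcal/mol between the minima at the two ends of the path, in electronic energy at M06-2X/def2-TZVP//B3LYP-D3(BJ)/def2-SVP in the gas phase.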